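Let us start from the drawing, `O=[CH:8][C:6](=O)[NH:9]CO>>O=[C:6]=[N:9]CO.O=[CH2:8]`, and read off what sits at the reacting atoms. What do you see there? C8 is a formyl carbon: it carries its oxygen and one hydrogen, and its remaining bond goes straight to C6. C6 is an amide carbonyl carbon, so you have two carbonyl groups directly bonded to each other. N9, the amide nitrogen, carries H9 and a hydroxymethyl group. In this step a carbon-hydrogen bond forms, a carbon-carbon bond breaks, a hydrogen-nitrogen bond breaks and a carbon-nitrogen single bond becomes a double bond; the steps of its class, steps that start from one molecule, taken from two public data sets and computed anew, all share this pattern of bonds between the same elements. In the steps of one class the same bonds change and the same ones share an atom; the members have at most 9 non-hydrogen atoms. Now take H9, the one hydrogen on the nitrogen. Where does it end up? On C8: N9-H9 breaks and C8-H9 forms. C6-C8 breaks in the same step, and that parts the one molecule into two. At the saddle point the reacting atoms H9, N9, C6 and C8 form a ring of four atoms. What stands at the end of the step? C8 now bears two hydrogens beside its oxygen, and you have formaldehyde, `C=O`. N9-C6 rises to a double bond, and C6 now bears two double bonds, one to N9 and one to its oxygen: you are looking at hydroxymethyl isocyanate, `O=C=NCO`. One level throughout, B3LYP-D3(BJ)/def2-SVP, geometries and harmonic frequencies included; 298.15 K, an ideal gas at 1 atm; in this class one molecule passes through the saddle point; each barrier is taken from the minimum at the reactant end of the path. A free energy of activation holds more than the electronic barrier: the changes in zero-point energy and thermal enthalpy, and the entropy change times minus the temperature. This step's barrier goes from 92.3 kcal/mol in electronic energy to 84.8 kcal/mol in free energy: by -7.5 kcal/mol. A lone molecule gives up neither its translation nor much of its rotation on the way up, so the entropy term stays small: -1.8 kcal/mol. The class is counted over 163 steps: their median correction is -5.2 kcal/mol, and four in five of them fall between -7.4 kcal/mol and -3.5 kcal/mol; the step told here lies under that range. To estimate a further step of this class, take 5.2 kcal/mol off its electronic barrier and expect to be within 2.2 kcal/mol, as for at least four in five counted steps. Here: 87.1 kcal/mol with the median correction, 84.8 kcal/mol by the calculation: 2.3 kcal/mol apart, outside the margin.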